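Let us begin with what the forecaster could see, and what not. The forecaster saw the structures and the bonds that change, and it saw no number from the calculation. You get the same view: `c1c(ccc2N(C[C@H](N(S(=O)(=O)c3ncccc3)Cc3cc4c(c[c:7]3[Cl:5])nsn4)Cc21)Cc1n(cnc1)C)C#N.c1[n-:2]ncc1>>n1c2c(cc([c:7](c2)-[n:2]2cccn2)CN([C@H]2CN(Cc3cncn3C)c3ccc(C#N)cc3C2)S(c2ccccn2)(=O)=O)ns1.[Cl-:5]`

The drawing shows an attack of an anionic nucleophile at an aromatic carbon that carries a halogen.

What can you read off the drawing? In the substrate, C7 carries Cl5 on a six-membered ring, and that ring is fused to a five-membered ring holding two nitrogens and one sulfur. In the pyrazolide, N2 bears the formal negative charge. C7-N2 forms and C7-Cl5 breaks.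

What did the forecaster make of this? The forecaster reasoned that the fused thiadiazole would give real but moderate activation, since negative charge pushed into the ring from C7 could spread into it. The forecaster judged the pyrazolide to be a delocalised and fairly weak base that would attack with little force. The forecaster expected the arm on the neighbouring ring carbon to hinder the approach. The forecaster assumed that the anion would first sit well stabilised against nearby polarised hydrogens, and that it would lose this stabilisation at the transition state. The forecaster concluded that these counts would push the barrier up.

And the two changing bonds? The forecaster expected C7-N2 to be well developed at the saddle point but longer than the final bond. The forecaster reasoned that C7-Cl5 would be clearly stretched, because chloride departure would be only partly advanced once the ring had absorbed the charge.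

Now to the calculation.

The neural network potential OrbMol v2 yielded coordinates and energies.

For the energies, barriers count from the complex of both partners, in gas-phase free energy (298 K and 1 atm, Grimme's treatment of low modes).

How high is the barrier? The computation yields a barrier of 15.8 kcal/mol. A single conformer and arrangement of the partners was followed, and a lower one may exist.

The blind guess of 23.0 kcal/mol for the barrier ended up 7.2 kcal/mol too high.

The step as a whole comes with a -37.9 kcal/mol reaction energy, between the two end minima, where the products lie together as one complex.

Next, you turn to the bonds themselves. Wiberg bond orders and charges come from GFN2-xTB.

Take the new bond. The saddle point has C7-N2 with a bond order of 0.41 at the transition state. In the product you find C7-N2 of length 1.42 Å at the end of the path, and the saddle point shows C7-N2 at 1.91 Å in the transition structure.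

The guess of 1.78 Å for C7-N2 was 0.13 Å too short.

What about the bond to chlorine? The saddle point has C7-Cl5 with a bond order of 0.92. The reactant shows C7-Cl5 measuring 1.74 Å at the reactant end, and the computed saddle point has C7-Cl5 at 1.79 Å at the transition state.

The guess of 2.10 Å for C7-Cl5 lay 0.31 Å too long. The potential approximates ωB97M-V/def2-TZVPD. One shift fitted to DFT on similar steps lowered the energy of the saddle point by three tenths of a kcal/mol.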